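Let us begin with what is drawn on the board. We have `[CH2:5]=[CH:6][C+]([CH:2]=[CH2:4])c1ccccc1OC` and `[CH2:5]=[CH:6][C+]([CH:2]=[CH2:4])C(C)(C)C`, two cations in which one central carbon bears the formal charge and two vinyl groups. The third substituent on that carbon is the one change: a 2-methoxyphenyl group in one member, a tert-butyl group in the other. The central carbon is bonded to C2 and C6, and the far ends of the vinyl groups are C4 and C5. C5-C4 forms. C2-C4 and C5-C6 each drop to a single bond, and the bond from the central carbon to C2 rises to a double bond. The products as drawn are five-membered rings, `COc1ccccc1C1=[CH:2][CH2:4][CH2:5][CH+:6]1` and `CC(C)(C)C1=[CH:2][CH2:4][CH2:5][CH+:6]1`. The varied group therefore stands next to C2 and C6, on a carbon that gains no bond and loses none.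

The forecaster reasoned that the central carbon would carry a large share of the positive charge in the open cation. It expected the aryl ring and its ortho methoxy group to stabilize that charge strongly. A tert-butyl group should do the same to a much smaller degree. The forecaster pictured the charge moving toward C2 and C6 as the ring closes, and it reasoned that the transition state would keep less of the aryl group's help than the reactant. The forecaster concluded that the tert-butyl member should have the lower barrier, and it guessed the size of the gap.

Now the energies. Barriers are counted from the reactant at its lowest located minimum; unless something else is named they are given in electronic energy, in the gas phase, at ωB97M-V/def2-TZVP//B3LYP-D3(BJ)/def2-SVP. On the ordering of the two members, the blind forecast that the tert-butyl member would have the lower barrier holds: the barrier in electronic energy above the reactant at its lowest located minimum at ωB97M-V/def2-TZVP//B3LYP-D3(BJ)/def2-SVP in the gas phase for the 2-methoxyphenyl member, 11.8 kcal/mol, is higher than that for the tert-butyl member, 6.7 kcal/mol. As for the gap, the blind forecast of 6.0 kcal/mol for the gap by which the tert-butyl member would lie below the other, both barriers taken in electronic energy above the reactant at its lowest located minimum at ωB97M-V/def2-TZVP//B3LYP-D3(BJ)/def2-SVP in the gas phase, came out 0.9 kcal/mol too large, which counts as a hit. Written on the board as one line, the barrier in electronic energy above the reactant at its lowest located minimum at ωB97M-V/def2-TZVP//B3LYP-D3(BJ)/def2-SVP in the gas phase of the 2-methoxyphenyl member lies 5.1 kcal/mol above that of the tert-butyl member.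

Before we look at the saddle points, a convention: bond orders are Wiberg bond orders in the IAO basis, at B3LYP-D3(BJ)/def2-SVP. The bond to ask about is the one that closes the ring. C5-C4 at the transition state of the 2-methoxyphenyl member, 2.11 Å, is shorter than that bond at the transition state of the tert-butyl member, 2.22 Å. Next we ask where each saddle point stands along its path. The transition state of the 2-methoxyphenyl member is central, and the transition state of the tert-butyl member is early. Then we look at where the step ends. The reaction energy in electronic energy between the separate, relaxed molecules of the two sides at ωB97M-V/def2-TZVP//B3LYP-D3(BJ)/def2-SVP in the gas phase for the tert-butyl member, -22.2 kcal/mol, is lower than that for the 2-methoxyphenyl member, -13.4 kcal/mol.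

Does the C5-C4 distance at the transition state go along with the barrier in this pair?

In this pair the lower barrier in electronic energy above the reactant at its lowest located minimum at ωB97M-V/def2-TZVP//B3LYP-D3(BJ)/def2-SVP in the gas phase goes with the longer C5-C4 distance at the transition state.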